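Look at what stands on and beside the reacting atoms in this reaction: `CC(=O)O[C:6]([CH:3]=[CH2:5])=[CH2:8].C[N:1]=[O:4]>>CC(=O)O[C:6]1=[CH:3][CH2:5][O:4][N:1](C)[CH2:8]1`. The step drawn here, read from left to right, is a hetero-Diels-Alder reaction of a diene with a heterodienophile.

What is the left-hand molecule, `[CH2:5]=[CH:3][C:6](=[CH2:8])OC(C)=O`? It is a chain of four carbons with two double bonds, C8-C6 and C3-C5. Its two ends, C8 and C5, are methylene carbons, and C3 carries one hydrogen. An acetoxy group, joined through its oxygen, stands on the inner carbon C6, right beside the end C8.

And the partner, `C[N:1]=[O:4]`? That is nitrosomethane, with a double bond N1-O4, a methyl group on N1, and O4 as the terminal atom.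

What do you get on the right? One molecule, `CC(=O)OC1=CCON(C)C1`, a ring of six atoms in which nitrogen and oxygen are neighbours.

Which bonds are new? Two bonds form: C8-N1 closes at the end beside the acetoxy-bearing carbon, and C5-O4 closes at the other end of the chain.

Which bonds are gone? Three double bonds as drawn: C8-C6 drops to a single bond, C3-C5 drops to a single bond, and N1-O4 drops to a single bond. Between the two inner carbons, C6-C3 rises to a double bond.

Throughout this class two molecules become one; a reaction energy here is the product side's energy less the reactant side's, taken between the separate, relaxed molecules of the two sides; a single level serves throughout, B3LYP-D3(BJ)/def2-SVP in the gas phase, for geometries and harmonic frequencies too; each species counts as an ideal gas at 1 atm, 298.15 K. In electronic energy the reaction energy is -34.4 kcal/mol, in free energy -15.0 kcal/mol: this step's correction comes to +19.4 kcal/mol. Two molecules end as one, so free motion has turned into vibration: the entropy term alone comes to +15.5 kcal/mol; the remaining +3.9 kcal/mol of the correction comes from zero-point energy and thermal enthalpy. Over 22,021 computed steps of every class in which two molecules become one (up to 28 non-hydrogen atoms), the correction has a median of +18.1 kcal/mol, and four in five lie between +16.1 kcal/mol and +19.7 kcal/mol; for a similar step of a class not counted here: add 18.1 kcal/mol to its electronic reaction energy; margin 2.0 kcal/mol. That count is mostly of cycloadditions, though, and a whole class of any kind can lie outside its margin, often at about 15 kcal/mol. The 648 steps counted for this class have their median correction at +18.7 kcal/mol, and four in five of the corrections lie between +17.1 kcal/mol and +19.4 kcal/mol; this step lies at the upper end of that range. The class's rule gives a further step's reaction energy in free energy as its electronic reaction energy plus 18.7 kcal/mol, give or take 1.6 kcal/mol (how far that range reaches from its median); both margins are on the correction between the two kinds of energy, neither on the level's own error. Here the rule by the count of molecules yields -16.3 kcal/mol and the calculation -15.0 kcal/mol: a gap of 1.3 kcal/mol, inside that rule's margin of 2.0 kcal/mol. The class's rule on this step: -34.4 kcal/mol plus 18.7 kcal/mol gives -15.7 kcal/mol, 0.7 kcal/mol from the computed -15.0 kcal/mol, inside the class's margin of 1.6 kcal/mol; on this step the class's rule is the closer of the two.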